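On seeing `Cl/[CH:1]=[CH:6]\[CH:2]=[CH2:3].c1coc([CH:5]=[O:9])n1>>Cl[C@H:1]1[CH:6]=[CH:2][CH2:3][O:9][C@@H:5]1c1ncco1`, the forecaster thought of a plain aldehyde carbonyl, one that would be a poor partner in a thermal ring closure.

As drawn, from left to right, this step is a hetero-Diels-Alder reaction of a diene with a heterodienophile.

The drawn structures show what has to change. C1-C5 and C3-O9 form, and a six-membered ring closes in the product. C6-C2 rises to a double bond, while C1-C6, C2-C3 and C5-O9 each drop to a single bond. The chlorine stands on C1 and the oxazole ring on C5. Partner A is `[CH2:3]=[CH:2]/[CH:6]=[CH:1]\Cl`, which bears C1, C2, C3 and C6, and partner B is `[O:9]=[CH:5]c1ncco1`, which bears C5 and O9.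

How hard should the step be? The forecaster judged the oxazole ring to be only mildly withdrawing. It reasoned that the carbonyl would stay weakly activated. The chlorine was thought to push density mainly toward C3, the far end of the four-carbon chain. The forecaster argued that C5 would be the electrophilic end of the carbonyl, and that joining it to C1 would be the less favourable electronic match. All of this should push the barrier upward.

How should the new bonds stand at the transition state? The forecaster reasoned that the carbonyl carbon would carry the large unoccupied coefficient. It pictured the oxygen as the less reactive partner that would close late. C1-C5 should then be the shorter of the two, and C3-O9 should be noticeably longer.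

Where should the transition state lie along the path? The forecaster assumed a reaction with only a moderate release of energy. It concluded that the transition state would be central, neither very early nor clearly late.

Now to the calculation, and to the number of stages. The path runs in one stage, and the saddle point has a single imaginary frequency of 550i cm-1.

What does the climb cost? Unless something else is named, an energy here is an electronic energy at B3LYP-D3(BJ)/def2-TZVP on geometries from B3LYP-D3(BJ)/def2-SVP in the gas phase and a barrier is counted from the separated molecules. For the whole step the calculation finds a reaction energy that comes to -18.5 kcal/mol in electronic energy between the separate, relaxed molecules of the two sides at B3LYP-D3(BJ)/def2-TZVP//B3LYP-D3(BJ)/def2-SVP in the gas phase. The partners pay for their new shapes, and the electronic distortion energy of partner A at B3LYP-D3(BJ)/def2-SVP in the gas phase, 32.5 kcal/mol, is larger than that of partner B, 10.5 kcal/mol. The 32.5 kcal/mol of electronic energy to distort partner A, the 10.5 kcal/mol of electronic energy to distort partner B and the electronic interaction energy of -20.2 kcal/mol between them add up to the barrier of 22.8 kcal/mol in electronic energy above the separated molecules at B3LYP-D3(BJ)/def2-SVP in the gas phase. The figure for the climb is a 27.0 kcal/mol barrier in electronic energy above the separated molecules at B3LYP-D3(BJ)/def2-TZVP//B3LYP-D3(BJ)/def2-SVP in the gas phase. The blind forecast of 32.0 kcal/mol for the barrier in electronic energy above the separated molecules at B3LYP-D3(BJ)/def2-TZVP//B3LYP-D3(BJ)/def2-SVP in the gas phase turned out 5.0 kcal/mol too high.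

Which pair of frontier orbitals lies closer across the two partners? The gap from the HOMO of partner B to the LUMO of partner A at B3LYP-D3(BJ)/def2-SVP, 6.2 eV, is larger than the gap from the HOMO of partner A to the LUMO of partner B at B3LYP-D3(BJ)/def2-SVP, 4.1 eV.

Next, the new carbon-carbon bond. The optimised structure has a C1-C5 distance of 2.12 Å at the transition state, and the path ends at a C1-C5 distance of 1.53 Å at the product end of the path. The blind forecast of 2.05 Å for C1-C5 at the transition state turned out 0.07 Å too short, which counts as a hit.

The carbon-oxygen bond is the remaining question of length. The computed saddle point has a C3-O9 distance of 1.95 Å, and the path ends at a C3-O9 distance of 1.41 Å at the product end of the path. The blind forecast of 2.38 Å for C3-O9 at the transition state turned out 0.43 Å too long.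

How far have the bonds come at that point? Bond orders are Wiberg bond orders in the IAO basis and charges are IAO charges, at B3LYP-D3(BJ)/def2-SVP. The bond order of C1-C5 at the transition state, 0.41, and that of C3-O9, 0.41, are about the same. Along the path C1-C5 and C3-O9 change together. Along the old chain of partner A the calculation has C1-C6 with a bond order of 1.36 at the transition state and C2-C3 with a bond order of 1.40, beside C6-C2 with a bond order of 1.47. The carbonyl of partner B shows C5-O9 with a bond order of 1.43. C1-C5 has made 43% of its change in bond order, and C3-O9 has made 42% of its change in bond order. On average the two forming bonds stand at 42% of their change in bond order. The blind forecast that the transition state would be central holds: the transition state is central. With the geometries unchanged, a better level, ωB97M-V/def2-TZVP, gives this step a barrier of 28.1 kcal/mol and a reaction energy of -27.9 kcal/mol.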